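The forecaster could see the two drawn structures, the list of bonds that change, and the method that would be used. It could see no energy, no distance and no charge from the calculation itself.

The starting material is `Cc1cc[cH:9][nH:5]1`, a five-membered ring with one nitrogen, N5, and a methyl group on the ring carbon on the other side of that nitrogen from C9. C9 is bonded directly to N5 and carries the hydrogen H9. In the product, `CC1=CC=[C-:9][NH2+:5]1`, that hydrogen sits on nitrogen. C9-H9 breaks and N5-H9 forms. As drawn, N5 then holds two hydrogens and a positive formal charge, while C9 holds a negative one. H9, C9 and N5 make up a ring of three atoms at the transition state.

The forecaster reasoned that a hydrogen moving between two directly bonded atoms would have to bridge them in a tight three-centre arrangement. It expected both partial bonds to be stretched beyond their normal lengths. The forecaster argued that such a shift should be costly in itself. It also expected the ring to give up its cyclic stabilisation, and it expected charge to be separated with no solvent to help. The forecaster thought the methyl group would be too remote to change the outcome. It reasoned that the bare carbanion at C9 should keep the product high in energy. From there the forecaster concluded that the transition state should look like the product, with the bond from carbon to H9 expected to be substantially broken and the bond from nitrogen to H9 expected to be already fairly short. The barrier was expected to lie some way above the reaction energy.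

Now the geometry. At the start the calculation gives C9-H9 at 1.09 Å at the reactant end of the path. At the saddle point it gives lengths of 1.17 Å for N5-H9 and 1.43 Å for C9-H9 at the transition state, and the motion across the top has a single imaginary frequency of 1344i cm-1. In the product the calculation gives N5-H9 at 1.03 Å at the product end of the path.

How far has each bond gone at the top? A word on terms: bond orders are Wiberg bond orders in the IAO basis and charges are IAO charges, at B3LYP-D3(BJ)/def2-SVP. The calculation gives N5-H9 with a bond order of 0.53 at the transition state and C9-H9 with a bond order of 0.33. Counted as progress, the two forming and breaking bonds have made 63% of their change in bond order on average. The charges give -0.11 e on C9 at the reactant end of the path and then -0.32 e on C9 at the transition state.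

Next the energies, and their convention: barriers are counted from the minimum at the reactant end of the path; unless something else is named they are given in electronic energy, in the gas phase, at ωB97M-V/def2-TZVP//B3LYP-D3(BJ)/def2-SVP. The calculation gives a reaction energy of 76.5 kcal/mol in electronic energy between the minima at the two ends of the path at ωB97M-V/def2-TZVP//B3LYP-D3(BJ)/def2-SVP in the gas phase. For the climb, the same saddle point gives a barrier in electronic energy above the minimum at the reactant end of the path in the gas phase of 92.1 kcal/mol at B3LYP-D3(BJ)/def2-SVP, 90.1 kcal/mol at M06-2X/def2-TZVP and 89.0 kcal/mol at ωB97M-V/def2-TZVP.

Then the verdicts, one at a time. On the new bond to nitrogen: the blind forecast of 1.30 Å for N5-H9 at the transition state came out 0.13 Å too long, which counts as a hit. On the bond from carbon: the forecast of 1.40 Å for C9-H9 came out 0.03 Å too short, which counts as a hit. On the position of the saddle point: the blind forecast that the transition state would be late holds: the saddle point is late. On the height: the blind forecast of 75.0 kcal/mol for the barrier in electronic energy above the minimum at the reactant end of the path at ωB97M-V/def2-TZVP//B3LYP-D3(BJ)/def2-SVP in the gas phase came out 14.0 kcal/mol too low.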